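`COC(=O)c1ccc([C@H:3]([CH:1]=[CH2:9])[O:7][C:2]#[N:6])cc1`

N6-C9 has to be made and O7-C3 has to be broken, and you can read both off the reaction as drawn: `COC(=O)c1ccc([C@H:3]([CH:1]=[CH2:9])[O:7][C:2]#[N:6])cc1>>COC(=O)c1ccc(/[CH:3]=[CH:1]/[CH2:9][N:6]=[C:2]=[O:7])cc1`. As drawn, from left to right, this step is a [3,3]-sigmatropic rearrangement of an allylic cyanate or thiocyanate to an isocyanate or isothiocyanate.

Start on the left side. What is C3? As drawn it is a stereocentre, and it bears one hydrogen, a benzene ring, the vinyl group with its atoms C1 and C9, and O7. The benzene ring carries a methyl ester group para to C3, and none of the bonds of that ester group changes. O7 links C3 to C2, and C2 is tied to N6 by a triple bond: that is the cyanate group.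

Now trace the chain of reacting atoms for yourself: N6, C2, O7, C3, C1, C9. You count six atoms, and in the reactant the two ends of the chain, N6 and C9, are unbonded. At the saddle point these six atoms form a ring.

What changes along the chain? N6-C9 forms: the nitrogen of the cyano group joins the terminal carbon of the vinyl group. O7-C3 breaks, and the oxygen stays with C2. And the four bonds in between? C2-O7 rises to a double bond, and C3-C1 rises to a double bond. N6-C2 drops from a triple to a double bond, and C1-C9 drops to a single bond.

What is new in `COC(=O)c1ccc(/[CH:3]=[CH:1]/[CH2:9][N:6]=[C:2]=[O:7])cc1`? You now find an isocyanate group on the methylene carbon C9, and a double bond between C3 and C1, drawn trans. C3 bears the benzene ring, one hydrogen and that double bond, and its stereocentre is gone.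

In this class one molecule passes through the saddle point; level, geometries and harmonic frequencies: B3LYP-D3(BJ)/def2-SVP, gas phase; both barriers count from the reactant at its lowest located minimum. Added here is the change in zero-point energy, the energy that a molecule's vibrations keep even at absolute zero. In electronic energy 9.7 kcal/mol, with zero-point energy 8.8 kcal/mol: this reaction's correction comes to -0.9 kcal/mol. 168 reactions of the class are counted: their median correction is -0.9 kcal/mol, and four of five run from -1.4 kcal/mol to -0.6 kcal/mol. For a further reaction of the class: its electronic barrier less 0.9 kcal/mol, margin 0.5 kcal/mol: enough in at least four of five counted reactions. Here: 8.8 kcal/mol with the median correction, 8.8 kcal/mol by the calculation: 0.0 kcal/mol apart, inside the margin.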